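How does `[CH:3]1=[CH:8][C@@H:6](c2ccncc2)[N:9]=[N:7][CH2:1]1` give off its nitrogen, and what does the climb cost?

Start with what the drawing shows. The ring has six members. C6 carries a pyridine ring and one hydrogen, and it is bonded to N9 on one side and to C8 on the other. C1 is a plain methylene end, bonded to N7 and to C3. N7 and N9 are joined by a double bond, and so are C8 and C3. The two bonds that break are C6-N9 and C1-N7. Then N7-N9 becomes the triple bond of dinitrogen. C6-C8 and C3-C1 rise to double bonds, and C8-C3 drops to a single bond. What remains beside the dinitrogen is the open chain `C=C/C=C/c1ccncc1`.

What would one expect from these structures alone? The forecaster reasoned that this step is the reverse of a ring-forming cycloaddition. It expected a single transition state with no intermediate, since no charge-separated species would be needed with so stable a departing fragment. The forecaster argued that cleavage at C6 would be helped by delocalization into the pyridine ring, and that C1 would get no such help. It expected C6-N9 to stretch first, with C1-N7 still cleaving in the same continuous motion. A strongly downhill step should have a transition state that resembles the reactant. The forecaster argued that the lagging C1-N7 bond must already be engaged, so it concluded that the transition state would be central. The forecaster reasoned that the pyridine ring would lower the cost of the first cleavage, and it judged the height of the barrier with that help counted in.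

Now we walk along the path. The convention comes in here: barriers are counted from the minimum at the reactant end of the path; unless something else is named they are given in electronic energy, in the gas phase, at B3LYP-D3(BJ)/def2-SVP. For the bonds, the bond orders are of Wiberg's kind, in the IAO basis. The two bonds to watch are C6-N9 and C1-N7.

Stop on the climb and look at those two bonds: 26% into the stretch of the path in which the bonds change, the electronic energy at B3LYP-D3(BJ)/def2-SVP in the gas phase stands at 5.9 kcal/mol above the minimum at the reactant end of the path; C6-N9 is 1.90 Å long (bond order 0.56), C1-N7 is 1.66 Å long (0.73). Where does the transition state lie? The transition state lies at 27% of the stretch of the path in which the bonds change. The blind forecast that the transition state would be central does not hold: judged by how far the bond changes have come, the transition state is early.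

Now for the cost of reaching that saddle point. The calculation gives a barrier in electronic energy above the minimum at the reactant end of the path at B3LYP-D3(BJ)/def2-SVP in the gas phase that comes to 5.9 kcal/mol. The same geometry carries a barrier in electronic energy above the minimum at the reactant end of the path at ωB97M-V/def2-TZVP//B3LYP-D3(BJ)/def2-SVP in the gas phase that comes to 10.1 kcal/mol. Set against these figures, the blind forecast of 28.0 kcal/mol for the barrier in electronic energy above the minimum at the reactant end of the path at B3LYP-D3(BJ)/def2-SVP in the gas phase came out 22.1 kcal/mol too high.

Past the saddle point, keep your eye on the same two bonds and on the energy. 74% into the stretch of the path in which the bonds change, the electronic energy at B3LYP-D3(BJ)/def2-SVP in the gas phase stands at 16.2 kcal/mol below the minimum at the reactant end of the path; C6-N9 is 2.32 Å long (bond order 0.10), C1-N7 is 2.23 Å long (0.13).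

As for the overall course of the reaction, the blind forecast that the path would run in one stage holds: the path runs in one stage. Do the two bonds change one after the other? The forecast that C6-N9 would change before C1-N7 along the path has the numbers leaning in its favor: they put C6-N9 ahead, though not by enough on every measure for a firm call.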